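`[CH2:4]=[NH+:7][CH2-:9].CC(C)O[CH:3]=[C:6](C)C`

The ring of atoms in which the bonds change has five members at the saddle point, C4, N7, C9, C3 and C6, and the reaction as drawn is `[CH2:4]=[NH+:7][CH2-:9].CC(C)O[CH:3]=[C:6](C)C>>CC(C)O[C@@H:3]1[CH2:9][NH:7][CH2:4][C:6]1(C)C`. As drawn, from left to right, this step is a 1,3-dipolar cycloaddition of an azomethine ylide to an alkene. The azomethine ylide on the left is a chain of three heavy atoms. C4 is a methylene carbon joined by a double bond to N7, which bears one hydrogen and a formal positive charge; C9 is joined to N7 by a single bond and bears two hydrogens and a formal negative charge. In the alkene, C6 bears two methyl groups, while C3 bears one hydrogen and an isopropoxy group, attached through its oxygen. C6-C3 is the double bond between them. Two bonds form: C4-C6 joins one end of the ylide to the dimethyl-bearing carbon, and C9-C3 joins the other end to the isopropoxy-bearing carbon. C4-N7 drops to a single bond, and C6-C3 drops to a single bond. The product has a ring of one nitrogen and four carbons, in which N7 is a neutral amine nitrogen with one hydrogen, C4 and C9 are ring methylene groups, C6 is a quaternary carbon and C3 is a stereocentre. Harmonic frequencies, geometries and energies all come from B3LYP-D3(BJ)/def2-SVP; ideal gases, 1 atm each, 298.15 K; both barriers are heights above the separated molecules; throughout this class two molecules meet at the saddle point. Zero-point energy, thermal enthalpy and entropy all change on the way up; the first two changes, and minus the temperature times the third, make the electronic barrier a free energy of activation. This step shows 2.4 kcal/mol as electronic barrier and 16.5 kcal/mol in free energy, hence a correction of +14.1 kcal/mol. +13.2 kcal/mol is the entropy term by itself: where two molecules moved and turned freely, one unit does so at the saddle point, and the rest has become vibration. With 170 of the class's steps counted the median correction is +14.3 kcal/mol; four in five range from +13.3 kcal/mol to +15.2 kcal/mol; the step told here lies inside that range. Adding 14.3 kcal/mol to the electronic barrier of each of these steps gave the one in free energy to within 1.0 kcal/mol in at least four cases in five: the margin to keep. The rule's answer for this step is 16.7 kcal/mol, the calculated barrier 16.5 kcal/mol; they part by 0.2 kcal/mol: inside the margin.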